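Drawn as `CC(C)/[CH:4]=[S+:8]/[O-:9].CC(=O)OCC[C:5]#[CH:1]>>CC(=O)OCC[C:5]1=[CH:1][O:9][S:8][C@@H:4]1C(C)C`, the step has an isopropyl group and a hydrogen on C4, which is double-bonded to S8. S8 carries a positive formal charge and holds O9, which carries a negative one. The alkyne is terminal: C1 bears a hydrogen, while C5 bears a chain of two methylene groups that ends in the ester group. C4-C5 and O9-C1 are the new bonds, and they close a five-membered ring of C1, C5, C4, S8 and O9. C4-S8 drops to a single bond, and the triple bond C5-C1 becomes a double bond. The step drawn here, read from left to right, is a 1,3-dipolar cycloaddition of a sulfine (a thiocarbonyl oxide) to an alkyne.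

The forecaster reasoned that the ester group stands too remote to act on the alkyne. An unactivated alkyne and a sulfine of limited reactivity should give a barrier above that of activated cycloadditions, although oxygen-carbon bonding running ahead should help somewhat. The forecaster argued that two new sigma bonds should outweigh the loss of an alkyne pi bond and a weak carbon-sulfur pi bond. The weak oxygen-sulfur link in the ring should offset part of that gain, but the step should still release energy.

What follows is electronic energy at ωB97M-V/def2-TZVP on geometries from B3LYP-D3(BJ)/def2-SVP in the gas phase wherever nothing else is named, with each barrier counted from the separated molecules. The calculation finds a 23.0 kcal/mol barrier in electronic energy above the separated molecules at ωB97M-V/def2-TZVP//B3LYP-D3(BJ)/def2-SVP in the gas phase. On the height of this climb, the blind forecast of 25.0 kcal/mol for the barrier in electronic energy above the separated molecules at ωB97M-V/def2-TZVP//B3LYP-D3(BJ)/def2-SVP in the gas phase came out 2.0 kcal/mol too high, which counts as a hit.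

Zero-point energy is the vibrational energy that a molecule keeps even at absolute zero. With that term included, the climb is a 24.3 kcal/mol barrier in electronic energy with zero-point energy above the separated molecules at ωB97M-V/def2-TZVP//B3LYP-D3(BJ)/def2-SVP in the gas phase. Enthalpy brings a 23.7 kcal/mol barrier in enthalpy above the separated molecules at ωB97M-V/def2-TZVP//B3LYP-D3(BJ)/def2-SVP in the gas phase. Free energy gives a 37.4 kcal/mol barrier in free energy (harmonic, 1 atm) above the separated molecules at ωB97M-V/def2-TZVP//B3LYP-D3(BJ)/def2-SVP in the gas phase. The treatment of low modes turns this into a 38.5 kcal/mol barrier in free energy (low modes after Grimme, 1 atm) above the separated molecules at ωB97M-V/def2-TZVP//B3LYP-D3(BJ)/def2-SVP in the gas phase. Changing the standard state yields a 35.5 kcal/mol barrier in free energy (harmonic, 1 M) above the separated molecules at ωB97M-V/def2-TZVP//B3LYP-D3(BJ)/def2-SVP in the gas phase and, with the low modes treated as well, a 36.6 kcal/mol barrier in free energy (low modes after Grimme, 1 M) above the separated molecules at ωB97M-V/def2-TZVP//B3LYP-D3(BJ)/def2-SVP in the gas phase.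

The same structures can then be taken through other levels of theory, and with the saddle point and the minima on both sides kept as optimised at B3LYP-D3(BJ)/def2-SVP, the barrier in electronic energy above the separated molecules in the gas phase comes to 11.4 kcal/mol at B3LYP-D3(BJ)/def2-SVP, 11.9 kcal/mol at B3LYP-D3(BJ)/6-31G(d), 20.9 kcal/mol at B3LYP-D3(BJ)/def2-TZVP, 19.9 kcal/mol at PBE0-D3(BJ)/def2-TZVP and 23.0 kcal/mol at ωB97M-V/def2-TZVP. Within the same functional, set against B3LYP-D3(BJ)/def2-SVP, B3LYP-D3(BJ)/6-31G(d)//B3LYP-D3(BJ)/def2-SVP moves the barrier, counted from the separated molecules, by 0.5 kcal/mol, which counts as about the same, both in electronic energy in the gas phase, while set against B3LYP-D3(BJ)/def2-SVP, B3LYP-D3(BJ)/def2-TZVP//B3LYP-D3(BJ)/def2-SVP raises the barrier, counted from the separated molecules, by 9.5 kcal/mol, both in electronic energy in the gas phase. Changing the functional as well, set against B3LYP-D3(BJ)/def2-SVP, PBE0-D3(BJ)/def2-TZVP//B3LYP-D3(BJ)/def2-SVP raises the barrier, counted from the separated molecules, by 8.5 kcal/mol, both in electronic energy in the gas phase.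

Solvent enters last. Going from the gas phase to a conductor-like polarizable continuum model of toluene at B3LYP-D3(BJ)/def2-SVP, in electronic energy, raises the barrier, counted from the separated molecules, by 1.7 kcal/mol, and going from the gas phase to the SMD (solvation model based on density) continuum model of toluene at B3LYP-D3(BJ)/def2-SVP, in electronic energy, raises the barrier, counted from the separated molecules, by 2.2 kcal/mol. With the other solvent, going from the gas phase to a conductor-like polarizable continuum model of acetonitrile at B3LYP-D3(BJ)/def2-SVP, in electronic energy, raises the barrier, counted from the separated molecules, by 3.1 kcal/mol, and going from the gas phase to the SMD (solvation model based on density) continuum model of acetonitrile at B3LYP-D3(BJ)/def2-SVP, in electronic energy, raises the barrier, counted from the separated molecules, by 3.0 kcal/mol.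

The path has a reaction energy in electronic energy between the minima at the two ends of the path at ωB97M-V/def2-TZVP//B3LYP-D3(BJ)/def2-SVP in the gas phase that comes to -46.7 kcal/mol. It also has a reaction energy in electronic energy between the minima at the two ends of the path at B3LYP-D3(BJ)/def2-SVP in the gas phase that comes to -55.8 kcal/mol. The overall step has a reaction energy in electronic energy between the separate, relaxed molecules of the two sides at ωB97M-V/def2-TZVP//B3LYP-D3(BJ)/def2-SVP in the gas phase that comes to -53.0 kcal/mol. The blind forecast of -30.0 kcal/mol for the reaction energy in electronic energy between the separate, relaxed molecules of the two sides at ωB97M-V/def2-TZVP//B3LYP-D3(BJ)/def2-SVP in the gas phase came out 23.0 kcal/mol too high.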